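The forecaster thought of the small ring on seeing `C[O-:1].C[C@@H]1[CH2:5][O:9]1>>C[C@H]([CH2:5][O:1]C)[O-:9]`. As drawn, from left to right, this step is a ring opening of an epoxide by an anionic nucleophile. Partner A is `C[O-:1]`, which bears O1, and partner B is `C[C@@H]1[CH2:5][O:9]1`, which bears C5 and O9.

I read the drawing slowly. Partner B has a three-membered ring. C5 is its methylene end and carries two hydrogens. A methyl group stands on the other ring carbon. O9 is the ring oxygen. O1 is the charged oxygen of partner A. O1-C5 forms. C5-O9 breaks. The ring opens, and the negative charge ends up on O9. That much I can take straight from the structures.

Now I follow the forecaster's line of thought. The forecaster reasoned that opening so small a ring would release a lot of energy. It concluded that the step should be strongly exothermic. It inferred that the transition state should come early. The forecaster expected the forming bond to be still long at that point. It expected the breaking bond to be stretched only modestly. Then it turned to the height of the step. The forecaster judged partner A to be a strong nucleophile. It reasoned that the surrounding medium would stabilise partner A and push the barrier up. It also argued that an opening with no acid to help would need a fair push. It guessed one figure for the barrier and one length for each changing bond.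

That is the forecast. I open the calculation now. The path has a single stage.

I take the breaking bond to begin with. The epoxide starts with C5-O9 measuring 1.44 Å at the reactant end of the path. The optimised saddle point has C5-O9 measuring 1.76 Å at the transition state. The forecast of 1.85 Å for C5-O9 was 0.09 Å too long, which counts as a hit.

Next comes the new bond. The same structure has O1-C5 measuring 2.16 Å. The forecast of 2.15 Å for O1-C5 was 0.01 Å too short, which counts as a hit. At the other end of the path I find O1-C5 measuring 1.43 Å at the product end of the path. The three atoms of the displacement make an angle O1-C5-O9 of 162° at the transition state.

Lengths alone leave me short of a position on the path, so I need bond orders. Charges are IAO charges and bond orders are Wiberg bond orders in the IAO basis, at B3LYP-D3(BJ)/ma-def2-SVP (with p functions on hydrogen). The saddle point carries O1-C5 with a bond order of 0.26 at the transition state and C5-O9 with a bond order of 0.59. O1-C5 has made 28% of its change in bond order. C5-O9 has made 39% of its change in bond order. On average the two forming and breaking bonds stand at 33% of their change in bond order. The two bonds also give a synchronicity of 0.84 at the transition state. The blind forecast that the transition state would be early holds: the transition state is early.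

Now the charges, atom by atom. For the attacking oxygen I have O1 with a charge of -1.01 e at the reactant end of the path and O1 with a charge of -0.83 e at the transition state. For the ring oxygen I have O9 with a charge of -0.48 e at the reactant end of the path and O9 with a charge of -0.70 e at the transition state. Then the partners as wholes. Partner A has given up 0.22 e of charge at the transition state, and partner B has taken up 0.22 e of charge at the transition state.

The orbitals come next. I pair the HOMO of partner A at -4.8 eV at B3LYP-D3(BJ)/ma-def2-SVP (with p functions on hydrogen) with the LUMO of partner B at 0.5 eV at B3LYP-D3(BJ)/ma-def2-SVP (with p functions on hydrogen). The gap from the HOMO of partner B to the LUMO of partner A at B3LYP-D3(BJ)/ma-def2-SVP (with p functions on hydrogen), 8.3 eV, is larger than the gap from the HOMO of partner A to the LUMO of partner B at B3LYP-D3(BJ)/ma-def2-SVP (with p functions on hydrogen), 5.3 eV.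

From here on I need energies. Energies are given in enthalpy at B3LYP-D3(BJ)/def2-TZVP//B3LYP-D3(BJ)/ma-def2-SVP (with p functions on hydrogen) in a conductor-like polarizable continuum model of methanol, unless something else is named, and a barrier is counted from the separated molecules; the geometries were optimised in that medium too.

What does it cost to reach the saddle shape? The electronic distortion energy of partner A at B3LYP-D3(BJ)/ma-def2-SVP (with p functions on hydrogen) in a conductor-like polarizable continuum model of methanol, 0.1 kcal/mol, is smaller than that of partner B, 16.8 kcal/mol. The 0.1 kcal/mol of electronic energy to distort partner A, the 16.8 kcal/mol of electronic energy to distort partner B and the electronic interaction energy of -6.5 kcal/mol between them add up to the barrier of 10.4 kcal/mol in electronic energy above the separated molecules at B3LYP-D3(BJ)/ma-def2-SVP (with p functions on hydrogen) in a conductor-like polarizable continuum model of methanol.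

Next, the medium. Going from the gas phase to a conductor-like polarizable continuum model of methanol at B3LYP-D3(BJ)/ma-def2-SVP (with p functions on hydrogen), both on the geometries optimised in a conductor-like polarizable continuum model of methanol, in electronic energy, raises the barrier, counted from the separated molecules, by 18.8 kcal/mol.

Then the whole step, from one side to the other. The calculation gives a reaction energy of -25.3 kcal/mol in enthalpy between the separate, relaxed molecules of the two sides at B3LYP-D3(BJ)/def2-TZVP//B3LYP-D3(BJ)/ma-def2-SVP (with p functions on hydrogen) in a conductor-like polarizable continuum model of methanol.

One question remains, and I have saved it for the end: how high is the step? The barrier in enthalpy above the separated molecules in a conductor-like polarizable continuum model of methanol, always with the saddle point and the minima on both sides as optimised at B3LYP-D3(BJ)/ma-def2-SVP (with p functions on hydrogen), comes to 10.8 kcal/mol at B3LYP-D3(BJ)/ma-def2-SVP (with p functions on hydrogen), 13.6 kcal/mol at M06-2X/def2-TZVP, 10.6 kcal/mol at PBE0-D3(BJ)/def2-TZVP, 10.8 kcal/mol at ωB97M-V/def2-TZVP and 8.3 kcal/mol at B3LYP-D3(BJ)/def2-TZVP. The blind forecast of 18.0 kcal/mol for the barrier in enthalpy above the separated molecules at B3LYP-D3(BJ)/def2-TZVP//B3LYP-D3(BJ)/ma-def2-SVP (with p functions on hydrogen) in a conductor-like polarizable continuum model of methanol was 9.7 kcal/mol too high.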